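We start from the rings and the one bond that joins them. On the left of the board we draw case A, `N#Cc1cc(S(=O)(=O)Nc2ncns2)ccc1[O:9][c:6]1cc(C(F)(F)F)[n:4][n:5]1-[c:2]1[c:1]([F:7])cc(F)c[cH:8]1`, where N5 of a five-membered ring with two adjacent nitrogens bonds to C2 of a six-membered ring bearing fluorines. That five-membered ring also carries a trifluoromethyl group on the carbon next to N4. From C6, O9 leads to another six-membered ring with a nitrile and a sulfonyl amide, and the amide nitrogen leads on to a five-membered ring holding sulfur and two nitrogens. On the right we draw case B, `COc1cc(Nc2nc3cc[cH:11][c:17](-[c:13]4[c:10]([F:16])ccc[c:14]4[O:18]C(C)C)[c:19]3[o:15]2)cc(OC)c1OC`, where C13 of a six-membered ring bonds to C17 of a second six-membered ring. That second ring is fused to a five-membered ring holding O15 and a nitrogen. An amine nitrogen on the fused five-membered ring leads to a further six-membered ring with three methoxy groups, and O18 on the first ring carries an isopropyl group. The origin of both geometries and energies is a neural network potential, OrbMol v2. Both drawings hang their motion on one single bond between aromatic rings, with ring atoms flanking it on each side. They part at the bond itself: case A joins a nitrogen of a five-membered ring to a carbon of a six-membered ring, while case B joins carbons of two six-membered rings. The step, each time, is a biaryl-type turn through the plane. We take the left side of the board first and ask what flanks the bond. Of the four atoms beside the axis of case A, C1 bears a fluorine, C8 bears a hydrogen, C6 bears an ether oxygen and N4 is bare. In the flat form of case A C6 lines up with C8, and N4 with C1. How far does the turn carry the rings? The twist of one ring against the other of case A goes from about 60° at the start to 1° in the transition structure and to about 60° at the end. At the transition state the torsion angle C6-N5-C2-C1 of case A comes to -179°. Now we look at each edge in turn. At the saddle point, where C6 of case A meets C8, O9···H8 is down to 2.11 Å. On the edge where N4 of case A faces C1, the closest contact at the transition state is N4···F7 at 2.57 Å. What happens at the bond and around its nitrogen? N5-C2 of case A reads 1.43 Å in the transition state, against 1.42 Å at the start and 1.42 Å at the end. At the start the angle N4-N5-C2 of case A is 121°, at the saddle point 120°, at the end 121°. The potential stands in for ωB97M-V/def2-TZVPD. We turn to the energy column for the left side. Barriers count from the first minimum, in gas-phase electronic energy. We write down an 8.7 kcal/mol barrier for case A. A single starting conformer stands behind each barrier. The end of case A lies 2.8 kcal/mol above the start. The column also carries a barrier of 5.9 kcal/mol for the way back of case A. We cross to the right side of the board and walk through the same steps. Of the four atoms beside the axis of case B, C14 bears an ether oxygen, C10 bears a fluorine, C11 bears a hydrogen and C19 belongs to a fused ring. In the flat form of case B C10 lines up with C11, and C14 with C19. The twist about C13-C17 of case B goes from about 60° at the start to 5° in the transition state and to about 60° at the end. The dihedral angle C10-C13-C17-C19 of case B measures 177° at the saddle. On the edge where C10 of case B faces C11, the closest contact at the transition state is F16···H11 at 1.89 Å. Where C14 of case B passes C19, O18···O15 closes to 2.44 Å at the saddle point. C13-C17 of case B reads 1.51 Å at the transition state, against 1.48 Å at the start and 1.48 Å at the end. At the start the angle C13-C17-C11 of case B is 123°, at the transition state 119°, at the end 123°. The energy column opens with a saddle point 18.2 kcal/mol above the start for case B. The end of case B lies at 0.3 kcal/mol against the start, which counts as level. Each molecule has a single computed saddle point here, and more may exist. We now set the two saddle points side by side. Case B has the higher barrier, 9.5 kcal/mol above that of case A. Our eyes go back along the drawings, out to the sulfonyl amide on the left and the methoxy groups on the right. The molecules differ in more than the groups beside the axis.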